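`F[C:6]([CH:8]=[CH2:5])=[CH2:2].CC/[CH:3]=[N:1]/C`

Start with the ring of six atoms in which the bonds change: C2, C6, C8 and C5 come from the diene `F[C:6]([CH:8]=[CH2:5])=[CH2:2]`, C3 and N1 from `CC/[CH:3]=[N:1]/C`. The fluorine stands on C6, the ethyl group on C3 and the methyl group on N1.

What has to be known before anything can be said about this ring? The two ends of the diene can meet the two ends of the carbon-nitrogen double bond in two ways. In the pairing called meta, drawn as `F[C:6]([CH:8]=[CH2:5])=[CH2:2].CC/[CH:3]=[N:1]/C>>CC[C@H:3]1[CH2:2][C:6](F)=[CH:8][CH2:5][N:1]1C`, C2-C3 and C5-N1 form. The ring of `CC[C@H:3]1[CH2:2][C:6](F)=[CH:8][CH2:5][N:1]1C` then runs C3, C2, C6, C8, C5, N1. In the pairing called para, drawn as `F[C:6]([CH:8]=[CH2:5])=[CH2:2].CC/[CH:3]=[N:1]/C>>CC[C@@H:3]1[CH2:5][CH:8]=[C:6](F)[CH2:2][N:1]1C`, C5-C3 and C2-N1 form. The ring of `CC[C@@H:3]1[CH2:5][CH:8]=[C:6](F)[CH2:2][N:1]1C` then runs C3, C5, C8, C6, C2, N1. Along either route, C3-N1 drops to a single bond, C2-C6 and C8-C5 drop to single bonds, and C6-C8 rises to a double bond. Each pairing has an endo and an exo path, four paths in all.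

The drawings name the bonds. They give neither lengths nor energies, and the questions begin there. How long are the two forming bonds at each saddle point? How far have they come? How high does each path go? And what separates the four saddle points?

Take the lengths and the progress together. By bond order is meant the Wiberg bond order in the IAO basis, at B3LYP-D3(BJ)/def2-SVP. Begin with the meta pairing. The optimised structure has 2.24 Å for C2-C3 and 2.03 Å for C5-N1 at the transition state of the endo meta path, and the two forming bonds have made 40% of their change in bond order on average. Its partner in that pairing has 2.54 Å for C2-C3 and 1.89 Å for C5-N1 at the transition state of the exo meta path, and the two forming bonds have made 37% of their change in bond order on average. Now the para pairing. The saddle point shows 2.34 Å for C5-C3 and 1.97 Å for C2-N1 at the transition state of the exo para path, and the two forming bonds have made 39% of their change in bond order on average. The remaining structure shows 2.17 Å for C5-C3 and 2.08 Å for C2-N1 at the transition state of the endo para path, and the two forming bonds have made 41% of their change in bond order on average.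

Distances alone give no height, and the height has to be asked for separately. The setting, unless another is named: electronic energy, ωB97M-V/def2-TZVP//B3LYP-D3(BJ)/def2-SVP, the gas phase, with a barrier measured from the separated molecules. For the meta pairing, the calculation has a barrier on the endo meta path of 25.9 kcal/mol in electronic energy above the separated molecules at ωB97M-V/def2-TZVP//B3LYP-D3(BJ)/def2-SVP in the gas phase. Beside it stands a barrier on the exo meta path of 23.6 kcal/mol in electronic energy above the separated molecules at ωB97M-V/def2-TZVP//B3LYP-D3(BJ)/def2-SVP in the gas phase. The para pairing has a barrier on the exo para path of 26.9 kcal/mol in electronic energy above the separated molecules at ωB97M-V/def2-TZVP//B3LYP-D3(BJ)/def2-SVP in the gas phase. The fourth path comes to a barrier on the endo para path of 30.4 kcal/mol in electronic energy above the separated molecules at ωB97M-V/def2-TZVP//B3LYP-D3(BJ)/def2-SVP in the gas phase.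

What can be said of the two meta paths? The exo meta path is favoured over the endo meta path, of the paths computed: going from the exo meta path to the endo meta path raises the barrier in electronic energy above the separated molecules at ωB97M-V/def2-TZVP//B3LYP-D3(BJ)/def2-SVP in the gas phase by 2.3 kcal/mol, from 23.6 kcal/mol to 25.9 kcal/mol. And across the two pairings, in the exo form? The barrier in electronic energy above the separated molecules at ωB97M-V/def2-TZVP//B3LYP-D3(BJ)/def2-SVP in the gas phase on the exo meta path, 23.6 kcal/mol, is lower than that on the exo para path, 26.9 kcal/mol. Within the para pairing, the barrier in electronic energy above the separated molecules at ωB97M-V/def2-TZVP//B3LYP-D3(BJ)/def2-SVP in the gas phase on the exo para path, 26.9 kcal/mol, is lower than that on the endo para path, 30.4 kcal/mol. Over the four paths, the lowest barrier in electronic energy above the separated molecules at ωB97M-V/def2-TZVP//B3LYP-D3(BJ)/def2-SVP in the gas phase in the series is 23.6 kcal/mol, on the exo meta path, and the highest barrier in electronic energy above the separated molecules at ωB97M-V/def2-TZVP//B3LYP-D3(BJ)/def2-SVP in the gas phase in the series is 30.4 kcal/mol, on the endo para path. Between them lies a range of 6.8 kcal/mol between the lowest and the highest value of the barrier in electronic energy above the separated molecules at ωB97M-V/def2-TZVP//B3LYP-D3(BJ)/def2-SVP in the gas phase in the series.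

Do the two products differ in energy as well? In rising order of the reaction energy in electronic energy between the separate, relaxed molecules of the two sides at ωB97M-V/def2-TZVP//B3LYP-D3(BJ)/def2-SVP in the gas phase: the endo meta path, -32.6 kcal/mol, and the exo meta path, -32.6 kcal/mol, and the endo para path, -31.7 kcal/mol, and the exo para path, -31.7 kcal/mol, about the same.

That leaves the saddle points themselves. How evenly do the two new bonds grow at each of them? In rising order of the synchronicity at the transition state: the exo meta path, 0.66; the exo para path, 0.82; the endo meta path, 0.91; the endo para path, 0.98. Which bond has come further on the path with the smallest of these values? At the transition state of the exo meta path, C5-N1 is further along than C2-C3. And on the path with the largest? C2-N1 and C5-C3 are about equally far along at the transition state of the endo para path.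

Where does each saddle point lie between the two sides of the reaction? The transition state of the exo meta path is early, and the transition state of the exo para path is early. The transition state of the endo meta path is central, and the transition state of the endo para path is central.

One check remains for a sceptic: what do the same saddle points show when the energy comes from the method that produced their geometries? One pair of answers is a barrier on the exo meta path of 18.3 kcal/mol in electronic energy above the separated molecules at B3LYP-D3(BJ)/def2-SVP in the gas phase and a barrier on the endo meta path of 20.1 kcal/mol in electronic energy above the separated molecules at B3LYP-D3(BJ)/def2-SVP in the gas phase. The other pair is a barrier on the exo para path of 21.0 kcal/mol in electronic energy above the separated molecules at B3LYP-D3(BJ)/def2-SVP in the gas phase and a barrier on the endo para path of 24.2 kcal/mol in electronic energy above the separated molecules at B3LYP-D3(BJ)/def2-SVP in the gas phase.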